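How close can somebody get to the barrier and the transition state of this step from the structures alone?

Start with what the forecaster could see: the structures, the bonds that change, the level of theory and the medium. It saw no number of the calculation. Here is the step as drawn: `CC(C)O[C:7](=[O:2])[CH:6]=[C:9]=[O:10].C=C[CH:4]=[O:3]>>C=C[C@@H:4]1[O:2][C:7](OC(C)C)=[CH:6][C:9](=[O:10])[O:3]1`. The step drawn here, read from left to right, is a [4+2] cycloaddition of an alpha-oxoketene with a carbonyl compound to a 1,3-dioxin-4-one. Partner A is `CC(C)O[C:7](=[O:2])[CH:6]=[C:9]=[O:10]`, which bears O2, C6, C7, C9 and O10, and partner B is `C=C[CH:4]=[O:3]`, which bears O3 and C4.

Let us read the drawing together, atom by atom. In partner A, O2 is the carbonyl oxygen of the ester group on C7, C7 is bonded to C6, and C6 is bonded to the ketene carbon C9, which carries O10. In partner B, O3 is double-bonded to C4, and C4 carries the vinyl group. Two bonds form: O2-C4 and C9-O3. C4-O3, O2-C7 and C6-C9 each drop to a single bond, and C7-C6 rises to a double bond. The product carries a six-membered ring.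

Now follow the forecaster's thinking. The forecaster reasoned that the neighbours O10 and the conjugated ester should make C9 highly electrophilic. It reasoned that the lone pair of O3 should attack there and that C9-O3 should be substantially formed at the transition state. The forecaster thought that C4 would be a weaker electrophile and that O2-C4 would stay long and weak. It expected a low intrinsic electronic barrier for so reactive a ketene. The forecaster reasoned that joining two molecules would cost entropy and would push the free-energy barrier upward. It guessed a value for that barrier and for each of the two lengths. The forecaster weighed the two contacts against each other and concluded that the transition state would be neither early nor late but central.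

Now we can open the calculation, beginning with the contact between O3 and C9. The optimised structure has C9-O3 measuring 1.81 Å at the transition state. The forecast of 1.80 Å for C9-O3 came out 0.01 Å too short, which counts as a hit. For comparison, the path closes with C9-O3 measuring 1.40 Å at the product end of the path.

On to the other contact, between O2 and C4. Here the calculation finds O2-C4 measuring 2.12 Å at the transition state. The forecast of 2.30 Å for O2-C4 came out 0.18 Å too long. The same bond reaches O2-C4 measuring 1.45 Å at the product end of the path.

Lengths alone leave open how far each bond has come, so we need a second measure. The bond orders are of Wiberg's kind, in the IAO basis and the charges are IAO charges, at B3LYP-D3(BJ)/def2-SVP. The two new bonds show a C9-O3 bond order of 0.41 at the transition state and an O2-C4 bond order of 0.20. Inside the partners, the computed structure has a C4-O3 bond order of 1.55, an O2-C7 bond order of 1.52 and a C7-C6 bond order of 1.19. C9-O3 has covered 43% of the way to its product bond order, and O2-C4 has covered 23% of the way to its product bond order. On average the two forming bonds stand at 33% of their change in bond order. The blind forecast that the transition state would be central does not hold: this is an early transition state. At the transition state, C9-O3 is further along than O2-C4, with a synchronicity of 0.69 at the transition state. Along the path the bonds change in one stage.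

Charge moves between the partners as well. Partner B has given up 0.16 e of charge at the transition state, and partner A has taken up 0.16 e of charge at the transition state.

That leaves the energies. Unless something else is named, an energy here is a free energy (harmonic, 1 atm) at B3LYP-D3(BJ)/def2-TZVP on geometries from B3LYP-D3(BJ)/def2-SVP in the gas phase, and a barrier is counted from the separated molecules. Between the two sides of the equation the calculation places a reaction energy of 10.4 kcal/mol in free energy (harmonic, 1 atm) between the separate, relaxed molecules of the two sides at B3LYP-D3(BJ)/def2-TZVP//B3LYP-D3(BJ)/def2-SVP in the gas phase. For the climb itself, the 20.0 kcal/mol of electronic energy to distort partner A, the 3.9 kcal/mol of electronic energy to distort partner B and the electronic interaction energy of -21.4 kcal/mol between them add up to the barrier of 2.5 kcal/mol in electronic energy above the separated molecules at B3LYP-D3(BJ)/def2-SVP in the gas phase. Turning to free energy, the step has a 22.0 kcal/mol barrier in free energy (harmonic, 1 atm) above the separated molecules at B3LYP-D3(BJ)/def2-TZVP//B3LYP-D3(BJ)/def2-SVP in the gas phase. The blind forecast of 22.0 kcal/mol for the barrier in free energy (harmonic, 1 atm) above the separated molecules at B3LYP-D3(BJ)/def2-TZVP//B3LYP-D3(BJ)/def2-SVP in the gas phase came out exactly right, which counts as a hit. On the same geometries the more reliable ωB97M-V/def2-TZVP gives this step a reaction energy of +4.3 kcal/mol in free energy.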